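At first sight the forecaster pictured a chain of three nitrogens facing a nitro-bearing alkene. Drawn in full, the step is `CC(=O)[N-:7]/[N+:1](C)=[N:8]/C.O=[N+]([O-])[CH:6]=[CH2:9]>>CC(=O)[N:7]1[N:1](C)[N:8](C)[CH2:9][C@H:6]1[N+](=O)[O-]`.

As drawn, from left to right, this step is a 1,3-dipolar cycloaddition of an azimine to an alkene.

Partner A is `C/[N:8]=[N+:1](\C)[N-:7]C(C)=O`, which bears N1, N7 and N8, and partner B is `[CH2:9]=[CH:6][N+](=O)[O-]`, which bears C6 and C9.

What can be read off the drawing alone? N1 stands between N7 and N8 and carries a methyl group and the formal positive charge. N7 carries the acetyl group and the formal negative charge, and N8 carries the second methyl group. In partner B the nitro group stands on C6, and C9 is the bare methylene end. Two bonds must form, N8-C9 and N7-C6, and they close a ring of five atoms. N8-N1 and C9-C6, drawn double, drop to single bonds. The drawing settles which atoms meet, and it says nothing on distances or heights.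

For those, an estimate has to start from the groups. The forecaster reasoned that the acetyl group would pull density from N7 and reduce its nucleophilicity. It reasoned that the nitro group would make C9 the more electrophilic alkene carbon, since attack there would put negative charge next to the nitro group on C6. N8-C9 should therefore be the shorter forming bond, and N7-C6 should be the longer one. Joining two substituted atoms should stretch N7-C6 further. The forecaster judged partner A a reactive dipole and partner B a willing alkene, so the climb from the complex should be an easy one. The forecaster concluded that both forming bonds would still be long and the alkene only partly pyramidalized, so the transition state should lie early.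

Each of these claims needs its own test, and the lengths come first. The optimised structure has N8-C9 measuring 1.90 Å at the transition state. The forecast of 2.15 Å for N8-C9 was 0.25 Å too long. What of the second bond? The same structure has N7-C6 measuring 2.34 Å. The forecast of 2.45 Å for N7-C6 was 0.11 Å too long, which counts as a hit. For scale, the closed ring has N8-C9 measuring 1.45 Å at the product end of the path and N7-C6 measuring 1.42 Å.

Distances leave a question open, and that question needs bond orders: the bond orders are of Wiberg's kind, in the IAO basis and the charges are IAO charges, at B3LYP-D3(BJ)/def2-SVP. How far has each forming bond come? The computed saddle point has N8-C9 with a bond order of 0.50 at the transition state and N7-C6 with a bond order of 0.24. N8-C9 has covered 49% of the way to its product bond order, and N7-C6 has covered 23% of the way to its product bond order. On average the two forming bonds stand at 36% of their change in bond order. The blind forecast that the transition state would be early holds: this is an early transition state. What about the sequence of events along the path? Along the path N8-C9 changes before N7-C6, and along the path the bonds change in one stage.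

Does charge pass from one partner to the other? Partner A has given up 0.11 e of charge at the transition state, and partner B has taken up 0.11 e of charge at the transition state.

That leaves the energy, and the terms must be fixed before any figure is trusted: here the level is ωB97M-V/def2-TZVP//B3LYP-D3(BJ)/def2-SVP in the gas phase, energies are told in electronic energy and a barrier is measured from the complex of the two partners, save where something else is named. What does distorting the partners cost? The electronic distortion energy of partner A at B3LYP-D3(BJ)/def2-SVP in the gas phase, 7.5 kcal/mol, is smaller than that of partner B, 10.3 kcal/mol. Against this stands an electronic interaction energy of -16.9 kcal/mol between the two distorted partners at the transition state at B3LYP-D3(BJ)/def2-SVP in the gas phase. And where does the path end? It closes with a reaction energy of -36.0 kcal/mol between the minima at the two ends of the path, in electronic energy at ωB97M-V/def2-TZVP//B3LYP-D3(BJ)/def2-SVP in the gas phase. How much does the height of the saddle depend on the method? With the saddle point and the minima on both sides kept as optimised at B3LYP-D3(BJ)/def2-SVP, the barrier in electronic energy above the complex of the two partners in the gas phase comes to 9.7 kcal/mol at B3LYP-D3(BJ)/def2-SVP, 9.6 kcal/mol at B3LYP-D3(BJ)/6-31G(d), 13.4 kcal/mol at M06-2X/6-311+G(d,p), 11.6 kcal/mol at ωB97X-D/def2-SVP and 15.1 kcal/mol at ωB97M-V/def2-TZVP. The blind forecast of 12.0 kcal/mol for the barrier in electronic energy above the complex of the two partners at ωB97M-V/def2-TZVP//B3LYP-D3(BJ)/def2-SVP in the gas phase was 3.1 kcal/mol too low.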